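In `CCO[C:4](=[CH2:3])[N-:7][N+:9]#[C:5]c1ccccc1>>CCO[C:4]1=[N:7][N:9]=[C:5](c2ccccc2)[CH2:3]1`, which bonds have to be made and broken among C5, C3, C4, N7 and N9, and how far does the barrier of this step move from one kind of calculation to another?

As drawn, from left to right, this step is a 1,5-electrocyclisation of an N-vinyl nitrile imine.

C5-C3 is the one bond that has to be made. Nothing has to be broken outright: every link of the reactant is still there in the product, and the other changes drawn are changes of bond order. N7-C4 rises to a double bond. C4-C3 drops to a single bond. C5-N9 is drawn as a triple bond in the reactant and as a double bond in the product.

Now the reactant itself. It holds an open chain of five atoms, in the sequence C3, C4, N7, N9, C5. C3 is a methylene end, bearing two hydrogens and joined to C4 by the double bond. C4 carries the ethoxy group through its oxygen and is bonded to N7. N7 bears the formal negative charge and has C4 and N9 as its neighbours. N9 bears the formal positive charge and has N7 and C5 as its neighbours. C5, at the other end of the chain, carries the phenyl ring. None of the bonds within the phenyl ring or the ethoxy group changes.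

The new bond joins the two ends of the chain, and a five-membered ring closes. The product has no formal charges, and C3 is now a ring methylene between C4 and C5.

Counted from the reactant at its lowest located minimum: electronic energies, gas phase, geometries from B3LYP-D3(BJ)/def2-SVP throughout.

The barrier of this step: 15.8 kcal/mol at M06-2X/def2-TZVP; 11.1 kcal/mol at ωB97M-V/def2-TZVP; the move, -4.7 kcal/mol.

Over 99 steps of the class, computed alike, that change has a median of -4.1 kcal/mol; its middle eight tenths run from -5.1 kcal/mol to -3.7 kcal/mol: this step lies inside that span.

Add the class's median to a barrier at M06-2X/def2-TZVP: in eight of ten or more of these steps the sum lay within 1.0 kcal/mol of the barrier at ωB97M-V/def2-TZVP; on a next step of the class allow for as much.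

On this step itself 15.8 kcal/mol with the median added gives 11.7 kcal/mol, 0.6 kcal/mol from the 11.1 kcal/mol at ωB97M-V/def2-TZVP: within that allowance; with nothing added the two barriers lie 4.7 kcal/mol apart; this step is one of the 99 steps counted.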